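`Cl/[CH:7]=[CH:4]/[CH:2]=[CH2:8].O=C1CC[CH:6]=[C:1]1Br`

The bonds that change lie in a ring of six reacting atoms at the saddle point: C1, C6, C7, C4, C2 and C8. Four of these atoms come from the chlorinated diene `[CH2:8]=[CH:2]/[CH:4]=[CH:7]/Cl`, whose carbon chain runs C7, C4, C2, C8 and carries chlorine on C7. The other two, C6 and C1, are the alkene carbons of the bromo enone `O=C1CC[CH:6]=[C:1]1Br`, with bromine on C1, the carbon next to the carbonyl group. Written with its labels, the step is `Cl/[CH:7]=[CH:4]/[CH:2]=[CH2:8].O=C1CC[CH:6]=[C:1]1Br>>O=C1CC[C@@H:6]2[C@H:7](Cl)[CH:4]=[CH:2][CH2:8][C@:1]12Br`.

Reading the drawn structures forward, C8-C1 forms and C7-C6 forms. C8-C2 drops to a single bond, C4-C7 drops to a single bond, and C1-C6 drops to a single bond. C2-C4 rises to a double bond. The product `O=C1CC[C@@H:6]2[C@H:7](Cl)[CH:4]=[CH:2][CH2:8][C@:1]12Br` holds a new six-membered carbocycle joined to the five-membered ketone ring along C1-C6. The approach treated in this case is the endo one.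

The saddle point and the minima on both sides of it were optimised at B3LYP-D3(BJ)/def2-SVP in the gas phase. All other levels discussed below are single points on those structures. Two questions are open. How high is the barrier of this step at each level? By how much does each of the other levels differ from the level of the geometries?

A convention comes before any energy: barriers are counted from the separated molecules; unless something else is named they are given in electronic energy, in the gas phase, at B3LYP-D3(BJ)/def2-SVP.

As for the barriers, keeping the structures of the saddle point and of the minima on both sides as B3LYP-D3(BJ)/def2-SVP gave them, the barrier in electronic energy above the separated molecules in the gas phase is 12.5 kcal/mol at B3LYP-D3(BJ)/def2-SVP, 13.0 kcal/mol at B3LYP-D3(BJ)/6-31G(d), 17.3 kcal/mol at B3LYP-D3(BJ)/def2-TZVP and 17.0 kcal/mol at ωB97X-D/def2-SVP.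

The reaction energies belong to a separate account. For the level of the geometries, the calculation yields a reaction energy of -43.8 kcal/mol in electronic energy between the separate, relaxed molecules of the two sides at B3LYP-D3(BJ)/def2-SVP in the gas phase. The next basis set in the series leads to a reaction energy of -41.7 kcal/mol in electronic energy between the separate, relaxed molecules of the two sides at B3LYP-D3(BJ)/6-31G(d)//B3LYP-D3(BJ)/def2-SVP in the gas phase. The third entry is a reaction energy of -34.3 kcal/mol in electronic energy between the separate, relaxed molecules of the two sides at B3LYP-D3(BJ)/def2-TZVP//B3LYP-D3(BJ)/def2-SVP in the gas phase. The remaining level returns a reaction energy of -48.5 kcal/mol in electronic energy between the separate, relaxed molecules of the two sides at ωB97X-D/def2-SVP//B3LYP-D3(BJ)/def2-SVP in the gas phase.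

There remain the shifts of the barrier against the level of the geometries, taken in the same order. To begin, going from B3LYP-D3(BJ)/def2-SVP to B3LYP-D3(BJ)/6-31G(d)//B3LYP-D3(BJ)/def2-SVP, in electronic energy in the gas phase, moves the barrier, counted from the separated molecules, by 0.5 kcal/mol, which counts as about the same. Next, going from B3LYP-D3(BJ)/def2-SVP to B3LYP-D3(BJ)/def2-TZVP//B3LYP-D3(BJ)/def2-SVP, in electronic energy in the gas phase, raises the barrier, counted from the separated molecules, by 4.8 kcal/mol. Finally, going from B3LYP-D3(BJ)/def2-SVP to ωB97X-D/def2-SVP//B3LYP-D3(BJ)/def2-SVP, in electronic energy in the gas phase, raises the barrier, counted from the separated molecules, by 4.5 kcal/mol. Outside that comparison, ωB97M-V/def2-TZVP, which benchmarks usually find more accurate, gives this step a barrier of 19.4 kcal/mol and a reaction energy of -43.1 kcal/mol on the same geometries.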